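Notes to self on the loss of a hydrogen molecule from `C[CH:9](O)[N:8]=[CH2:3]`. Start with what is drawn. C9 carries four things: a methyl group, a hydroxyl group, the hydrogen H9 and the nitrogen N8. N8 is doubly bonded to C3, a terminal methylene carbon, and H3 is one of the hydrogens on C3. So the two hydrogens that leave sit on the two carbons either side of N8. The whole step is `C[CH:9](O)[N:8]=[CH2:3]>>C[C:9](O)=[N+:8]=[CH-:3].[H][H]`. C9-H9 breaks, C3-H3 breaks, and H3-H9 forms. In the product `[CH-:3]=[N+:8]=[C:9](C)O` the drawing puts a formal positive charge on N8 and a formal negative charge on C3, and C9-N8 rises to a double bond. The other product is `[H][H]`.

What would one say from the drawings alone? The forecaster reasoned that H9 should be the hydride-like hydrogen, since C9 bears both the hydroxyl group and the nitrogen. It thought that H3 would be the proton-like partner. It therefore expected C9-H9 to start changing before H3-H9. The forecaster judged the charge-separated product to be much destabilised against the imine, so it expected a transition state that looks like the products. The forecaster saw no place for an intermediate in such an elimination, and it expected a path with a single transition state. For the height it expected something like other thermal eliminations of a hydrogen molecule from closed-shell organic molecules, with two cleavages packed into one saddle point.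

Now along the path, with two conventions to fix. For the energies, the level is B3LYP-D3(BJ)/def2-SVP in the gas phase and the energies are given in electronic energy, unless something else is named; a barrier is counted from the minimum at the reactant end of the path. For the bonds, by bond order is meant the Wiberg bond order in the IAO basis.

The place to look on the way up is the gap between the two hydrogens, set against the two bonds that tie them to carbon: 27% into the stretch of the path in which the bonds change, the electronic energy at B3LYP-D3(BJ)/def2-SVP in the gas phase stands at 56.0 kcal/mol above the minimum at the reactant end of the path; H3-H9 is 1.13 Å long (bond order 0.30), C3-H3 is 1.41 Å long (0.63), C9-H9 is 1.58 Å long (0.53).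

Where is the top? The transition state lies at 52% of the stretch of the path in which the bonds change. The climb comes out as a 65.6 kcal/mol barrier in electronic energy above the minimum at the reactant end of the path at B3LYP-D3(BJ)/def2-SVP in the gas phase. Single points on the same geometries give a 73.4 kcal/mol barrier in electronic energy above the minimum at the reactant end of the path at ωB97M-V/def2-TZVP//B3LYP-D3(BJ)/def2-SVP in the gas phase. On the height, the blind forecast of 92.0 kcal/mol for the barrier in electronic energy above the minimum at the reactant end of the path at B3LYP-D3(BJ)/def2-SVP in the gas phase lies 26.4 kcal/mol over the calculated value. As for the place of the saddle point, the blind forecast that the transition state would be late holds: judged by how far the bond changes have come, the transition state is late.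

Do the three bonds go in some sequence? Their midpoints are what the calculation offers. C9-H9 is half changed at 32% of the stretch of the path in which the bonds change, and C3-H3 is half changed at 37% of that stretch. For the new bond, H3-H9 is half changed at 39% of that stretch. The blind forecast that C9-H9 would change before H3-H9 along the path has the numbers leaning in its favour: they put C9-H9 ahead, though not by enough on every measure for a firm call.

Then the shape of the profile. The forecast that the path would run in one stage holds: the path runs in one stage.

What remains is the product end, where the thing to check is how the hydrogen pair stands toward the two carbons it came from: 96% into the stretch of the path in which the bonds change, the electronic energy at B3LYP-D3(BJ)/def2-SVP in the gas phase stands at 59.0 kcal/mol above the minimum at the reactant end of the path; H3-H9 is 0.78 Å long (bond order 0.92), C3-H3 is 2.08 Å long (0.08), C9-H9 is 2.37 Å long (0.03).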